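Two bonds have to be made in `COC[N:1]=[N+:3]=[N-:7].C[C:2](C)=[CH:4]CC#N>>COC[N:1]1[N:3]=[N:7][C:2](C)(C)[C@H:4]1CC#N`: N1-C4 and N7-C2. N1-N3 drops to a single bond, and C4-C2 drops to a single bond as well. N1 carries the methoxymethyl group, C2 its two methyl groups, and C4 a methylene that bears the cyano group.

As drawn, from left to right, this step is a 1,3-dipolar cycloaddition of an azide to an alkene.

At the saddle point the reacting atoms form a ring of five atoms. In the drawn product, N1, N3, N7, C2 and C4 make up the ring.

How high does this saddle point lie, and what number does each level attach to it? The saddle point and the minima on both sides were optimised at B3LYP-D3(BJ)/def2-SVP, and every other level is a single point on those geometries. The level is B3LYP-D3(BJ)/def2-SVP in the gas phase, the energies are given in electronic energy and a barrier is counted from the separated molecules, unless something else is named.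

On the optimised structures, the calculation finds a 13.1 kcal/mol barrier above the separated molecules, in electronic energy at B3LYP-D3(BJ)/def2-SVP in the gas phase.

What do the single points make of that saddle point? Taking the levels by name, the next one gives a 19.1 kcal/mol barrier above the separated molecules, in electronic energy at M06-2X/6-311+G(d,p)//B3LYP-D3(BJ)/def2-SVP in the gas phase. The remaining level returns a 13.8 kcal/mol barrier above the separated molecules, in electronic energy at PBE0-D3(BJ)/def2-SVP//B3LYP-D3(BJ)/def2-SVP in the gas phase.

How do the two sides of the step stand to each other in energy? For the level of the geometries, the computed value is a -32.0 kcal/mol reaction energy between the separate, relaxed molecules of the two sides, in electronic energy at B3LYP-D3(BJ)/def2-SVP in the gas phase. The next level has a -36.2 kcal/mol reaction energy between the separate, relaxed molecules of the two sides, in electronic energy at M06-2X/6-311+G(d,p)//B3LYP-D3(BJ)/def2-SVP in the gas phase. The remaining single point comes to a -38.9 kcal/mol reaction energy between the separate, relaxed molecules of the two sides, in electronic energy at PBE0-D3(BJ)/def2-SVP//B3LYP-D3(BJ)/def2-SVP in the gas phase.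

What separates each barrier from the one at the level of the geometries? Taken in the same order, the calculation has the following for the first single point: in electronic energy in the gas phase, the change from B3LYP-D3(BJ)/def2-SVP to M06-2X/6-311+G(d,p)//B3LYP-D3(BJ)/def2-SVP raises the barrier, counted from the separated molecules, by 6.0 kcal/mol.

The second single point settles the remaining question. In electronic energy in the gas phase, the change from B3LYP-D3(BJ)/def2-SVP to PBE0-D3(BJ)/def2-SVP//B3LYP-D3(BJ)/def2-SVP moves the barrier, counted from the separated molecules, by 0.7 kcal/mol: the two values count as about the same.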